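Notes to self: start at the reactant end of the path, with the ring still closed, and get the whole step down as drawn: `N#C[C:4]1(C#N)[CH2:1][N:5]1c1ccc(-c2cccc(Cl)c2)cc1>>N#C[C-:4](C#N)[N+:5](c1ccc(-c2cccc(Cl)c2)cc1)=[CH2:1]`. As drawn, from left to right, this step is a ring opening of an aziridine to an azomethine ylide.

Left side first. The reactant holds a three-membered ring. Its corners are C4, C1 and N5. Walk around it: C4 to C1, C1 to N5, N5 back to C4, all single bonds as drawn. C4 bears two cyano groups. C1 is a plain methylene carbon with its two hydrogens. N5 carries an aryl group outside the ring: a benzene ring with a second benzene ring at the position opposite N5, and a chlorine on that second ring. No atom on this side wears a formal sign.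

Now the right side. The ring is gone, and the atoms form an open chain with N5 in the middle, C1 at one end and C4 at the other. C4 keeps both cyano groups, stays bonded to N5 and wears a minus sign. N5 wears a plus sign and keeps its aryl group. C1 is now a methylene end, joined to N5 alone among the heavy atoms. Reading across the arrow, C4-C1 breaks, and N5-C1 rises to a double bond. The aryl group and the cyano groups are drawn alike on both sides.

Two conventions for everything below. Energies are given in electronic energy at B3LYP-D3(BJ)/def2-SVP in the gas phase, unless something else is named, and a barrier is counted from the minimum at the reactant end of the path. Also, by bond order is meant the Wiberg bond order in the IAO basis.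

The bond to watch is C4-C1, the one that breaks in the drawing. Start with C4-C1 here: at 26% of the stretch of the path in which the bonds change the electronic energy at B3LYP-D3(BJ)/def2-SVP in the gas phase is 15.9 kcal/mol above the minimum at the reactant end of the path, with C4-C1 at 1.75 Å (bond order 0.78).

Where does C4-C1 pass the middle of its change? C4-C1 reaches half of its change at 58% of the stretch of the path in which the bonds change.

The path has a single stage.

Where does the transition state lie? The transition state comes at 64% of the stretch of the path in which the bonds change. Judged by how far the bond changes have come, the transition state is central.

Now C4-C1 once more: at 64% of the stretch of the path in which the bonds change the electronic energy at B3LYP-D3(BJ)/def2-SVP in the gas phase is 24.4 kcal/mol above the minimum at the reactant end of the path, with C4-C1 at 2.00 Å (bond order 0.51).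

At 64% of that stretch the path is not yet at its end: the energy there lies 25.8 kcal/mol above the minimum at the product end of the path. The step comes with a reaction energy of -1.4 kcal/mol in electronic energy between the minima at the two ends of the path at B3LYP-D3(BJ)/def2-SVP in the gas phase.

How high is the barrier of this step? The calculation has a barrier of 24.4 kcal/mol in electronic energy above the minimum at the reactant end of the path at B3LYP-D3(BJ)/def2-SVP in the gas phase. Beside it stands a barrier of 32.5 kcal/mol in electronic energy above the minimum at the reactant end of the path at ωB97M-V/def2-TZVP//B3LYP-D3(BJ)/def2-SVP in the gas phase. On the same geometries the more reliable ωB97M-V/def2-TZVP gives this step a reaction energy of +6.7 kcal/mol. In electronic energy the step is therefore uphill, not downhill.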